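`[CoH:3]<-1(<-[P:5](c2ccccc2)(c2ccccc2)c2ccccc2)(<-[C-:2]#[O+])(<-[C-]#[O+])<-[CH:4](CN(CC#N)C([C@H](C(C)(C)C)N)=O)=[CH2:6]1`

Next to the metal sit a hydride, H3, and a side-on alkene, C4-C6, and the alkene carbon C4 carries a side chain that ends in a tertiary amide, whose nitrogen bears a cyanomethyl group and whose carbonyl carries an amino acid residue with a tert-butyl group and a free amine: `[CoH:3]<-1(<-[P:5](c2ccccc2)(c2ccccc2)c2ccccc2)(<-[C-:2]#[O+])(<-[C-]#[O+])<-[CH:4](CN(CC#N)C([C@H](C(C)(C)C)N)=O)=[CH2:6]1>>[Co:3]([C@@H:4]([CH3:6])CN(CC#N)C([C@H](C(C)(C)C)N)=O)(<-[C-]#[O+])(<-[C-:2]#[O+])<-[P:5](c1ccccc1)(c1ccccc1)c1ccccc1`. In the starting complex Co3 bears triphenylphosphine and two carbon monoxide ligands. The nitrile and the free amine of the side chain stand apart from the metal in both drawings, and the whole chain rides along unchanged. The change sits at the metal: in the end drawing C4 is a new stereocentre bonded to Co3, and C6 has become a methyl group. The step is an insertion of an alkene into a cobalt-hydrogen bond that gives the branched alkyl. C6-H3 forms while Co3-H3 and Co3-C6 turn into an agostic contact.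

The neural network potential OrbMol v2 provided both energies and geometries; OrbMol v2 approximates ωB97M-V/def2-TZVPD, and a small network taught at that level on similar steps corrected geometries and energies alike. All three points were treated with paired spins, as a singlet. Only this step of the cycle was computed. No other reactive group of the molecule was examined, and one arrangement of the ligands was computed.

Several questions stand open at this point. Does the alkene have to turn before the hydrogen can move? Does the phosphine change its place on the metal? Does H3 part from Co3 entirely? How far has H3 travelled at the transition state, and what do the alkene and the other ligands do meanwhile? How much energy does all this take?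

The answers follow in that order. At the start the alkene is already lined up with the bond from Co3 to H3. On Co3, P5 starts opposite H3, and at the end it still stands opposite H3. The travelling hydrogen comes next. C6-H3 is 1.63 Å at the saddle and 1.23 Å after the step, and before the step Co3-H3 is 1.47 Å, at the transition state 1.49 Å, after the step 1.62 Å. Though it is not drawn, at the end H3 and C6 are still held by Co3, an agostic contact. The alkene carbons follow, first along their own bond and then towards the metal. C4-C6 measures 1.40 Å at the saddle point, against 1.36 Å before the step and 1.47 Å after the step, and Co3-C6 reads 2.12 Å in the transition state, against 2.19 Å before the step and 2.13 Å after the step. Co3-C4 is 2.09 Å at the transition state and 1.98 Å after the step. The ligands that stay on the metal come last among the lengths. Co3-P5 is 2.21 Å before the step, 2.19 Å in the transition structure and 2.15 Å after the step, and Co3-C2 moves from 1.77 Å through 1.79 Å at the transition state to 1.83 Å.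

The energies finish the answer. Counting starts at the starting minimum, with gas-phase electronic energy. The step needs a climb of 2.1 kcal/mol to the saddle point. A single starting conformer underlies the barrier. The end lies 1.6 kcal/mol below the start. In one direction, forward or back, the barrier is near the method's error. Zero-point energy is not part of the electronic energies, while a hydrogen moves in this step. Which carbon ends on cobalt was set by the drawing and not found by the calculation.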